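In `O=[C:2]=[CH:9]Br.O=[N+]([O-])c1cccc([CH:8]=[O:4])c1>>O=[N+]([O-])c1cccc([C@H:8]2[C@H:9](Br)[C:2](=O)[O:4]2)c1`, what becomes of the bonds C9-C8, C2-O4, C9-C2 and C8-O4?

As drawn, from left to right, this step is a [2+2] cycloaddition of a ketene with a carbonyl compound to a beta-lactone.

Let us take the two molecules one at a time, with those four bonds in view. The ketene is `O=[C:2]=[CH:9]Br`, a chain of three heavy atoms, oxygen, C2 and C9, in which C2 is doubly bonded to both of its neighbours. C2 bears nothing further. C9 bears one hydrogen and one bromine atom. The carbonyl compound is `[O:4]=[CH:8]c1cccc([N+](=O)[O-])c1`, an aromatic aldehyde. Its aldehyde carbon, C8, is doubly bonded to O4, bears one hydrogen and is attached to a benzene ring. That ring also bears a nitro group, and one ring carbon lies between the two substituted positions.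

Now to the bonds. Two have to be made, each joining an atom of the ketene to an atom of the aldehyde. C9-C8 forms between the bromine-bearing carbon of the ketene and the aldehyde carbon. C2-O4 forms between the carbonyl carbon of the ketene and the aldehyde oxygen. Nothing has to be broken outright, as the other two labels name double bonds that remain bonds. C9-C2 drops to a single bond, and C8-O4 drops to a single bond.

What is new in the product is a four-membered ring of O4, C2, C9 and C8. C2 is now a ring carbonyl carbon, C9 bears its bromine and hydrogen inside that ring, and C8 bears the nitrophenyl group and its hydrogen. C8 and C9 are now stereocentres, each drawn with a defined configuration.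

B3LYP-D3(BJ)/def2-SVP for energies, geometries and harmonic frequencies alike, ideal gases at 298.15 K and 1 atm each; in this class two molecules meet at the saddle point, and barriers count from the separated molecules.

A Gibbs free energy of activation adds to the electronic barrier the changes in zero-point energy, thermal enthalpy and, times minus the temperature, entropy.

This reaction's barrier: 12.1 kcal/mol in electronic energy, 25.7 kcal/mol in free energy; the correction is +13.6 kcal/mol.

By itself the entropy term is +12.8 kcal/mol: two molecules that moved freely are one unit at the saddle point, and that motion is now vibration.

Over 380 counted reactions of the class: a median of +14.2 kcal/mol, +13.6 kcal/mol to +15.1 kcal/mol for four in five; here it lies at the lower end of that range.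

For a further reaction of the class: its electronic barrier plus 14.2 kcal/mol, margin 0.9 kcal/mol: enough in at least four of five counted reactions.

Here: 12.1 kcal/mol plus 14.2 kcal/mol makes 26.3 kcal/mol, against 25.7 kcal/mol computed: 0.6 kcal/mol apart, inside the margin.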